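Which groups sit on the reacting atoms in `CCOC(=O)/[CH:8]=[CH:3]/[CH:9]=[CH:6]/COC[CH:1]=[CH2:2]>>CCOC(=O)[C@@H:8]1[CH2:2][C@@H:1]2COC[C@@H:6]2[CH:9]=[CH:3]1`? C8 carries the ethyl ester group, bound through its carbonyl carbon, and one hydrogen. C6 and C1 each carry one hydrogen and a methylene group, and these two methylene groups are joined through an ether oxygen. C2 is a methylene end with two hydrogens.

The step drawn here, read from left to right, is an intramolecular Diels-Alder reaction.

What is the molecule on the left? It is one open chain with the ethyl ester group at one end. C3-C8 and C6-C9 are double bonds, linked through the single bond C9-C3. C1-C2 is a further double bond, at the other side of the ether link.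

Which bonds are new on the right? C6-C1 and C8-C2 are the two new single bonds.

Which bonds have lost their drawn order? C3-C8, C6-C9 and C1-C2 each drop to a single bond, and C9-C3 rises to a double bond.

What is the molecule on the right? It has two fused rings: one of six atoms, all carbon, with one double bond, and one of five atoms, four carbons and the ether oxygen.

The energies are electronic, in the gas phase; both levels are run on one set of geometries, from B3LYP-D3(BJ)/def2-SVP; reaction energies are differences between the reactant and the product, each at its lowest located minimum. For this step the calculation gives a reaction energy of -32.5 kcal/mol at B3LYP-D3(BJ)/def2-SVP and of -26.8 kcal/mol at B3LYP-D3(BJ)/def2-TZVP; the shift is +5.7 kcal/mol. In this class, with 360 steps counted, the shift has its median at +6.1 kcal/mol; +5.0 kcal/mol to +7.9 kcal/mol holds eight of ten; this step, one of those counted, lies inside that span. For a further step of this class, the reaction energy at B3LYP-D3(BJ)/def2-TZVP is estimated as the one at B3LYP-D3(BJ)/def2-SVP plus 6.1 kcal/mol, with a margin of 1.8 kcal/mol, that span's farthest reach from its median; such a margin covers the move from one level to the other and says nothing of the error left at the second. Applied to this step, the rule turns -32.5 kcal/mol into -26.4 kcal/mol (plus 6.1 kcal/mol); the value computed at B3LYP-D3(BJ)/def2-TZVP is -26.8 kcal/mol; 0.4 kcal/mol apart, inside the margin. This step's reaction energy is better taken from ωB97M-V/def2-TZVP, which on the same geometries gives -37.1 kcal/mol.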